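Take the groups in `C[C:1]#[N+:7][CH2-:9].FC(F)(F)[C:3]#[CH:2]>>C[C:1]1=[N:7][CH2:9][C:3](C(F)(F)F)=[CH:2]1` one atom at a time. The molecule on the left is a chain of three atoms: C1 carries a methyl group and is triple-bonded to N7, which bears a formal plus charge, and N7 is joined by a single bond to C9, a methylene end with a formal minus charge. The other molecule, `[CH:2]#[C:3]C(F)(F)F`, is a terminal alkyne: C2 holds one hydrogen, and C3 holds the trifluoromethyl group. C1 and C9 are the two ends of the chain, and C2 and C3 are the two carbons of the triple bond.

Now read the right-hand side. The product `C[C:1]1=[N:7][CH2:9][C:3](C(F)(F)F)=[CH:2]1` is a five-membered ring of one nitrogen and four carbons. Walk round it from the methyl-bearing carbon: C1 is bonded to C2, C2 to C3 by a double bond, C3 to C9, C9 to N7, and N7 back to C1 by a double bond. So the pairing of the ends can be read straight off the drawing: the methyl-bearing C1 is joined to the hydrogen-bearing C2, and the methylene carbon C9 is joined to C3, the carbon with the trifluoromethyl group. C1-C2 forms and C9-C3 forms in the same step, and C2-C3 drops to a double bond. The triple bond of the chain appears in the ring as the carbon-nitrogen double bond, and the drawing of the ring has no formal charges. The methyl and trifluoromethyl groups are carried along unchanged, and the hydrogen on C2 stays where it is. What remains is the height of the barrier on the way from these two molecules to this ring.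

No structure was relaxed in a solvent: each number there rests on single points at the gas-phase geometries and is set against the gas phase; energies are electronic, at B3LYP-D3(BJ)/def2-SVP, the barrier counted from the complex of the two partners; 0.5 kcal/mol or less counts as about the same. The calculation gives this step a barrier of 4.0 kcal/mol in the gas phase. In acetonitrile the conductor-like model lowers the barrier by 1.0 kcal/mol and SMD lowers it by 0.8 kcal/mol. In toluene the conductor-like model lowers the barrier by 0.5 kcal/mol and SMD lowers it by 0.3 kcal/mol: both count as about the same as in the gas phase. In the conductor-like model the barrier comes out about the same in acetonitrile and in toluene: 0.5 kcal/mol apart. By charge is meant the IAO charge. The labelled atoms are C1, the methyl-bearing carbon; N7, the nitrogen; C9, the methylene carbon; and C2 and C3, the alkyne carbons; at them C1-C2 and C9-C3 are new bonds and C2-C3 drops to a double bond. The labelled atoms bear about as much charge, whatever its sign, at the transition state as at the reactant end of the path. Take 100 steps computed alike whose labelled atoms bear about as much charge, signs aside, at the transition state: acetonitrile in the conductor-like model lowers the barrier in 54 of them, leaves it about the same in 33 and raises it in 13; this step is among the 54 with the lower barrier; in SMD acetonitrile lowers this step's barrier.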